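`CO[CH2:9][C:3][N:1](C)C`

H9-C3 has to be made and H9-C9 has to be broken in the reaction `CO[CH2:9][C:3][N:1](C)C>>CO/[CH:9]=[CH:3]\[N:1](C)C`. As drawn, from left to right, this step is a 1,2-shift of hydrogen in a singlet carbene.

On the left, C3 is the carbene carbon: it has two neighbours, N1 and C9, and carries no hydrogen. N1 bears two methyl groups. C9 bears the methoxy group and two hydrogens, and H9 is one of those two. On the right, the former H9 stands on C3, C9 has one hydrogen left beside its methoxy group, and C9-C3 rises to a double bond. The skeleton of heavy atoms is the same on both sides, so the one atom that changes its place is H9. The oxygen stays on C9 and N1 stays on C3 on both sides of the arrow. Neither structure holds a ring. The methoxy group and the two methyl groups on N1 carry none of the bonds drawn as forming or breaking. C3 has to take up H9 and C9 has to give it up, and the two carbons stay joined throughout.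

What the drawings leave open is the cost of that move, its position along the path, and the energy between the two ends. Following it calls for energies and bond orders. Unless something else is named, barriers are counted from the minimum at the reactant end of the path and given in electronic energy, in the gas phase, at B3LYP-D3(BJ)/def2-SVP. By bond order is meant the Wiberg bond order in the IAO basis, by charge the IAO charge. The path runs in one stage.

The atom to watch is H9, with its distances to C3 and C9. 3% into the stretch of the path in which the bonds change, the electronic energy at B3LYP-D3(BJ)/def2-SVP in the gas phase stands at 5.7 kcal/mol above the minimum at the reactant end of the path; H9-C3 is 1.80 Å long (bond order 0.06), H9-C9 is 1.14 Å long (0.85).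

Where does the transition state lie? The transition state lies at 48% of the stretch of the path in which the bonds change.

How high is that saddle point? The climb comes to a 23.0 kcal/mol barrier at B3LYP-D3(BJ)/def2-SVP in the gas phase, in electronic energy, above the minimum at the reactant end of the path, set beside a 25.0 kcal/mol barrier at ωB97M-V/def2-TZVP//B3LYP-D3(BJ)/def2-SVP in the gas phase, in electronic energy, above the minimum at the reactant end of the path.

How far have the bond changes come there? Judged by how far the bond changes have come at the transition state, 47% on average (under 40% early, over 60% late), the transition state is central; the per cent of the stretch says where it lies on the way, which is another measure.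

The same two bonds, H9-C3 and H9-C9, are the ones to read at the next point on the path. 76% into the stretch of the path in which the bonds change, the electronic energy at B3LYP-D3(BJ)/def2-SVP in the gas phase stands at 10.4 kcal/mol above the minimum at the reactant end of the path; H9-C3 is 1.18 Å long (bond order 0.76), H9-C9 is 1.60 Å long (0.14).

At 76% of that stretch the path is not yet at its end: the energy there lies 42.9 kcal/mol above the minimum at the product end of the path. The calculation finds a -32.5 kcal/mol reaction energy at B3LYP-D3(BJ)/def2-SVP in the gas phase, in electronic energy, between the minima at the two ends of the path.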